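`CC(C)O/[CH:5]=[CH:9]\[CH2:8][O:4][C:3]#[N:2]>>CC(C)O[C@@H:5]([CH:9]=[CH2:8])[N:2]=[C:3]=[O:4]`

`CCOC(=O)/[CH:5]=[CH:9]\[CH2:8][O:4][C:3]#[N:2]>>CCOC(=O)[C@H:5]([CH:9]=[CH2:8])[N:2]=[C:3]=[O:4]`

Each of the two reactions drawn here, read from left to right, is a [3,3]-sigmatropic rearrangement of an allylic cyanate or thiocyanate to an isocyanate or isothiocyanate.

The same chain runs through the isopropoxy member and the ethoxycarbonyl member: C5 is double-bonded to C9, C9 is joined to the methylene carbon C8, C8 to O4, O4 to C3, and C3 is triple-bonded to N2. Each starting molecule is an alkene with a cyanate group on its allylic carbon, C8. At the transition state the reacting atoms form a ring of six atoms. In both reactions the new bond N2-C5 forms and O4-C8 breaks. Along the chain, C3-O4 rises to a double bond, C8-C9 rises to a double bond, C9-C5 drops to a single bond, and the triple bond N2-C3 becomes a double bond. One group is changed. In the isopropoxy member, C5 carries an isopropoxy group, tied on through its oxygen; in the ethoxycarbonyl member, C5 carries an ethoxycarbonyl group, tied on through its carbonyl carbon. Either way, the group sits directly on an atom that gains a bond. Each product is an isocyanate: C5 holds the nitrogen N2, one hydrogen, the changed group and a vinyl group made of C9 and C8.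

The kind of energy and the level stay the same throughout: electronic energy, at B3LYP-D3(BJ)/def2-SVP; either member's barrier starts from the reactant at its lowest located minimum; both media use one set of geometries, optimised in the gas phase; at 1.0 kcal/mol or less a gap counts as too close to call.

The isopropoxy member's barrier stands at 9.3 kcal/mol and the ethoxycarbonyl member's at 16.1 kcal/mol in the gas phase; between the two lies a gap of 6.8 kcal/mol, the isopropoxy member being the lower.

The isopropoxy member comes to a barrier of 7.5 kcal/mol in a conductor-like polarizable continuum model of toluene, the ethoxycarbonyl member to one of 15.9 kcal/mol; between the two lies a gap of 8.4 kcal/mol, the isopropoxy member being the lower.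

With the change of medium the isopropoxy member's barrier moves by -1.8 kcal/mol and the ethoxycarbonyl member's by -0.2 kcal/mol; taken as the ethoxycarbonyl member's barrier less the isopropoxy member's, the gap is +6.8 kcal/mol in the gas phase and +8.4 kcal/mol in the conductor-like model of toluene, a move of 1.6 kcal/mol.

With 212 pairs of 155 reactions of this class counted, a barrier's move has a median size of 0.6 kcal/mol, a gap's move one of 0.4 kcal/mol, and eight of ten gaps move by no more than 1.0 kcal/mol; the order that is called in the gas phase, in 144 pairs, stands in the conductor-like model of toluene in 140, is turned round in none and is too close to call in 4; this pair is among those counted.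

When a further pair of the class is taken up, the estimate of the gap in the conductor-like model of toluene is the gap in the gas phase, to within 1.0 kcal/mol in eight cases of ten; the barriers themselves move somewhat further: 0.6 kcal/mol in the median against 0.4 kcal/mol, less than twice as far; how true the continuum model is lies outside these numbers.

This pair's own move of the gap, 1.6 kcal/mol, lies beyond the 1.0 kcal/mol that covers eight cases of ten; and the order stands: the lower barrier is the isopropoxy member's in the gas phase and in the conductor-like model of toluene.

How often such an estimate holds was counted on some computed cases of the class; for further cases it may hold less often.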